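Which bonds have to be made and broken in `Fc1cccc([NH2+:9][BH3-:1])c1.C[C:8](C(F)(F)F)=[O:7]>>Fc1cccc([NH:9][BH2:1])c1.C[C@H:8](C(F)(F)F)[OH:7]`? The step drawn here, read from left to right, is a transfer of two hydrogens from an amine borane to a carbonyl group.

Two bonds form, H9-O7 and H1-C8. Two bonds break, H9-N9 and B1-H1. In the same step C8-O7 drops to a single bond. B1-N9 is drawn as a single bond on both sides of the arrow.

What sits at the reacting atoms of the amine borane `[BH3-:1][NH2+:9]c1cccc(F)c1`? N9 bears H9, a second hydrogen, B1 and a six-membered benzene ring, and it carries a formal positive charge. B1 bears H1 and two further hydrogens, and it carries a formal negative charge. The ring has a fluorine atom in the meta position to N9.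

What sits at the reacting atoms of the carbonyl compound `C[C:8](=[O:7])C(F)(F)F`? The ketone carbon C8 bears a methyl group and a trifluoromethyl group, and it is joined to O7 by a double bond. O7 bears nothing else, and the molecule is drawn without formal charges.

What is new in the products? In `C[C@@H:8]([OH:7])C(F)(F)F`, an alcohol, C8 now bears the former H1 and O7 now bears the former H9, and C8 is drawn as a stereocentre with one configuration. In `[BH2:1][NH:9]c1cccc(F)c1`, N9 is left with one hydrogen and B1 with two, and neither atom carries a formal charge as drawn. The fluorine atom, the benzene ring, the methyl group and the trifluoromethyl group stand on the list of changes nowhere.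

Geometries from B3LYP-D3(BJ)/def2-SVP; on them electronic energies in the gas phase, barriers from the complex of the two partners. The barriers here count from the complex to which the two molecules first bind: at B3LYP-D3(BJ)/def2-SVP it lies 14.1 kcal/mol below them, and from them the barrier would read -7.5 kcal/mol, a negative number. Keep basis-set superposition in mind: with a double-zeta basis, partners that sit close use each other's basis functions, so the complex and the saddle point both come out a few kcal/mol too low relative to the separated molecules. This step's barrier reads 6.6 kcal/mol at B3LYP-D3(BJ)/def2-SVP and 11.0 kcal/mol at ωB97M-V/def2-TZVP, a move by +4.4 kcal/mol. For that change the class's median is +3.4 kcal/mol over 155 steps computed alike; eight of ten lie between +2.4 kcal/mol and +4.3 kcal/mol; this step lies over the upper end of that span. Add the class's median to a barrier at B3LYP-D3(BJ)/def2-SVP: in eight of ten or more of these steps the sum lay within 1.0 kcal/mol of the barrier at ωB97M-V/def2-TZVP; on a next step of the class allow for as much. For this step too the sum came within the allowance: 10.0 kcal/mol, 1.0 kcal/mol from its barrier at ωB97M-V/def2-TZVP; that allowance is the span's longer side: a step can lie beyond the nearer end of the span and within the allowance; without the median added the miss is 4.4 kcal/mol; this step is itself among the 155 steps counted.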